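`COC(=O)[C:4]1(C(=O)OC)[CH2:9][N:6]1c1cc(F)cc(F)c1`

C4-C9 and N6-C9 are the two bonds to watch as you read the reaction as drawn: `COC(=O)[C:4]1(C(=O)OC)[CH2:9][N:6]1c1cc(F)cc(F)c1>>COC(=O)[C-:4](C(=O)OC)[N+:6](c1cc(F)cc(F)c1)=[CH2:9]`. As drawn, from left to right, this step is a ring opening of an aziridine to an azomethine ylide. Start on the left. What is the reactant? It is a three-membered ring of C4, C9 and N6, with nitrogen as the one heteroatom in it. What sits on each ring atom? C4 is a quaternary carbon: beyond its two ring bonds it carries two methyl ester groups, each attached through its carbonyl carbon. C9 is a methylene carbon, with two hydrogens and nothing else beyond the ring. N6 bears an aryl group, a phenyl ring with two fluorine atoms, each meta to the carbon attached to nitrogen. Now the changes. Which bond is lost? C4-C9 breaks, the ring bond between the two carbons, and with it the three-membered ring is gone. Which bond is made? You will find no new connection between atoms anywhere in the drawing, but N6-C9 rises to a double bond. The nitrogen stays attached to both carbons, so the chain now runs from C4 through N6 to C9. What does each reacting atom bear on the right? C9 is a methylene end, doubly bonded to N6. N6 keeps its aryl group and carries a formal positive charge. C4 keeps both ester groups and carries a formal negative charge. No bond of the aryl ring or of the ester groups changes as drawn. The geometries come from B3LYP-D3(BJ)/def2-SVP; the barriers, electronic energies in the gas phase, count from the reactant at its lowest located minimum. From B3LYP-D3(BJ)/def2-SVP to ωB97M-V/def2-TZVP this step's barrier goes from 29.3 kcal/mol to 35.8 kcal/mol: by +6.5 kcal/mol. For that change the class's median is +8.1 kcal/mol over 57 steps computed alike; eight of ten lie between +7.3 kcal/mol and +8.3 kcal/mol; this step lies under the lower end of that span. In eight of ten or more of these steps the class's median, added to the barrier at B3LYP-D3(BJ)/def2-SVP, gave the barrier at ωB97M-V/def2-TZVP to within 0.8 kcal/mol: on a next step of the class computed alike allow for that much. For this step the sum is 37.4 kcal/mol and the barrier at ωB97M-V/def2-TZVP 35.8 kcal/mol: 1.6 kcal/mol apart, outside the allowance.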